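What sits on or next to the reacting atoms in `FC(F)(F)Oc1ccc([C:3]#[N+:9][S-:1])cc1.Cl[C:6]#[CH:2]>>FC(F)(F)Oc1ccc(-[c:3]2[n:9][s:1][cH:2][c:6]2Cl)cc1`?

The step drawn here, read from left to right, is a 1,3-dipolar cycloaddition of a nitrile sulfide to an alkyne.

Which groups does the nitrile sulfide carry? Its carbon C3 stands directly on a benzene ring and has no other substituent. A trifluoromethoxy group sits on the ring carbon opposite, across the ring. C3 is joined by a triple bond to N9, which carries the formal positive charge. S1 stands at the end of the chain, bonded to N9 alone, and carries the formal negative charge.

Which groups does the alkyne carry? It has one substituent on each end of its triple bond: chlorine on C6 and hydrogen on C2. The two ends are therefore told apart by what they bear.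

Which atoms become bonded? Two bonds form. C3-C6 joins the carbon of the nitrile sulfide to the chlorine-bearing end of the alkyne. S1-C2 joins the sulfur to the hydrogen-bearing end. No bond breaks as drawn.

What becomes of the two triple bonds? C3-N9 and C6-C2 are each drawn triple in the reactants. In the product neither is triple, and each is a bond of the new ring.

Does anything change in the benzene ring or the trifluoromethoxy group? Neither has a bond that changes as drawn.

What is new in the product? It has a five-membered ring of three carbons, one nitrogen and one sulfur, with the nitrogen and the sulfur as neighbours. C3 bears the benzene ring, C6 the chlorine and C2 the hydrogen, while N9 and S1 bear no substituent and no formal charge.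

In this class two molecules meet at the saddle point; level, geometries and harmonic frequencies: B3LYP-D3(BJ)/def2-SVP; ideal gases, 298.15 K, 1 atm each; barriers count from the separated molecules.

From electronic to Gibbs free energy a barrier adds three changes: zero-point energy, thermal enthalpy, and entropy times minus the temperature.

The barrier goes from 8.3 kcal/mol in electronic energy to 19.7 kcal/mol in free energy: by +11.4 kcal/mol.

Two molecules become one unit at the saddle point, so free motion turns into vibration: the entropy term alone comes to +11.5 kcal/mol.

Four in five of 337 counted reactions of the class show a correction from +10.6 kcal/mol to +13.8 kcal/mol, median +12.0 kcal/mol; here it lies inside that range.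

Among these reactions a correction of +12.0 kcal/mol brought the electronic barrier to the one in free energy, within a margin of 1.8 kcal/mol, in at least four cases in five.

Here: 20.3 kcal/mol by the sum, 19.7 kcal/mol by the calculation: 0.6 kcal/mol apart, inside the margin.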